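Look at what sits on the reacting atoms in `N#CC[N:4]=[N+:5]=[N-:3].CC[C:1](C)=[CH2:2]>>CC[C@:1]1(C)[N:3]=[N:5][N:4](CC#N)[CH2:2]1`. The step drawn here, read from left to right, is a 1,3-dipolar cycloaddition of an azide to an alkene. Start with the azide, `N#CC[N:4]=[N+:5]=[N-:3]`. Its chain of three nitrogens runs N4, N5, N3. N4 at one end bears a methylene group, and that methylene carbon bears the cyano group, so the cyano group stands one carbon away from the reacting chain. N5 in the middle carries a formal plus charge, and N3 at the other end carries a formal minus charge and no substituent.

What about the alkene, `[CH2:2]=[C:1](C)CC`? Its double bond is C1-C2. C1 bears a methyl group and an ethyl group, and C2 is a methylene end with two hydrogens. One carbon of the double bond has two alkyl groups, and the other has none.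

Which atom bonds to which? Read the labels: N4, the nitrogen with the substituent, bonds to C2, and N3, the bare end of the azide, bonds to C1. Two bonds form, N4-C2 and N3-C1. N4-N5 drops to a single bond, and C2-C1 drops to a single bond. At the saddle point the reacting atoms form a ring of five atoms.

What is new in the product, `CC[C@@:1]1(C)[CH2:2][N:4](CC#N)[N:5]=[N:3]1`? It has a five-membered ring of two carbons and three nitrogens, and no atom carries a formal charge. N4 now bears C2, N5 and the methylene group of its side chain. N3 and N5 carry no group outside the ring. C2 is a ring methylene between C1 and N4. C1 bears methyl, ethyl, C2 and N3, and it is drawn with one defined configuration.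

Both barriers count from the separated molecules, at B3LYP-D3(BJ)/def2-SVP, with geometries and harmonic frequencies of that level, as ideal gases at 298.15 K and 1 atm each; in this class two molecules meet at the saddle point. Added here are the changes in zero-point energy and thermal enthalpy and the entropy term, which is minus the temperature times the change in entropy. 13.0 kcal/mol in electronic energy, 26.6 kcal/mol in free energy: a correction of +13.6 kcal/mol. The entropy term alone comes to +13.0 kcal/mol: at the saddle point two molecules move as one unit, and free motion has turned into vibration. 470 reactions counted for the class: a median correction of +13.9 kcal/mol, four in five between +12.9 kcal/mol and +15.1 kcal/mol; here it lies inside that range. Adding 13.9 kcal/mol to the electronic barrier of each of these reactions gave the one in free energy to within 1.2 kcal/mol in at least four cases in five: the margin to keep. Here: 26.9 kcal/mol by the sum, 26.6 kcal/mol by the calculation: 0.3 kcal/mol apart, inside the margin.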